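`C1CCC([C@@H:3]([O:4][CH:1]=[CH2:5])[CH:2]=[CH2:8])C1`

Two bonds carry this step: C5-C8 forms and O4-C3 breaks. Before any energy is quoted, what has to be known about the structures? The reactant is `C1CCC([C@@H:3]([O:4][CH:1]=[CH2:5])[CH:2]=[CH2:8])C1`. In it O4 joins C3 to the vinyl group C1, C5, and C3 also bears the vinyl group C2, C8 and a cyclopentyl ring. The product is `C1CCC(/[CH:3]=[CH:2]/[CH2:8][CH2:5][CH:1]=[O:4])C1`. As drawn, C1-O4 rises to a double bond, and so the ether oxygen ends as an aldehyde oxygen. C3-C2 rises to a double bond. C5-C1 drops to a single bond, and C2-C8 drops to a single bond. At the saddle point the reacting atoms form a ring of six atoms, a chair.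

Where do the geometries come from? The saddle point and the minima on both sides were optimised at B3LYP-D3(BJ)/def2-SVP in the gas phase; each other level is a single point on those geometries. What convention do the energies obey? Here what follows is electronic energy at B3LYP-D3(BJ)/def2-SVP in the gas phase wherever nothing else is named, with each barrier counted from the reactant at its lowest located minimum.

How far does the barrier of this saddle point depend on the level named beside it? That question is asked four times, once for each other level. What happens when the dispersion term and the basis set are both exchanged? In the calculation, going from B3LYP-D3(BJ)/def2-SVP to B3LYP/6-31G(d)//B3LYP-D3(BJ)/def2-SVP, in electronic energy in the gas phase, moves the barrier, counted from the reactant at its lowest located minimum, by 0.1 kcal/mol, which counts as about the same. What of the triple-zeta basis set under the geometry's own functional? There, going from B3LYP-D3(BJ)/def2-SVP to B3LYP-D3(BJ)/def2-TZVP//B3LYP-D3(BJ)/def2-SVP, in electronic energy in the gas phase, lowers the barrier, counted from the reactant at its lowest located minimum, by 1.5 kcal/mol. Next comes a different functional with the basis set of the first single point, and going from B3LYP-D3(BJ)/def2-SVP to M06-2X/6-31G(d)//B3LYP-D3(BJ)/def2-SVP, in electronic energy in the gas phase, raises the barrier, counted from the reactant at its lowest located minimum, by 6.7 kcal/mol. For the remaining level, going from B3LYP-D3(BJ)/def2-SVP to ωB97M-V/def2-TZVP//B3LYP-D3(BJ)/def2-SVP, in electronic energy in the gas phase, raises the barrier, counted from the reactant at its lowest located minimum, by 5.7 kcal/mol.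

How high, then, does the barrier itself stand at each level? Computed in the same order, on the geometries optimised at B3LYP-D3(BJ)/def2-SVP, the saddle point's and those of the minima on both sides, the barrier in electronic energy above the reactant at its lowest located minimum in the gas phase comes to 25.6 kcal/mol at B3LYP-D3(BJ)/def2-SVP, 25.5 kcal/mol at B3LYP/6-31G(d), 24.2 kcal/mol at B3LYP-D3(BJ)/def2-TZVP, 32.4 kcal/mol at M06-2X/6-31G(d) and 31.3 kcal/mol at ωB97M-V/def2-TZVP.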